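A: How far along its path does the saddle point lie in `CC(C)O[C:8](/[CH:4]=[N:7]/C)=[CH:9]/[O:3][C:5](C)=O>>CC(C)O/[C:8](=[CH:4]/[N:7](C)[C:5](C)=O)[CH:9]=[O:3]`, and does this step go with the others of its class?

B: Begin with the bonds that have to be made and broken. N7-C5 forms and O3-C5 breaks, so C5 exchanges an oxygen partner for a nitrogen partner. As drawn, from left to right, this step is a 1,5-shift of an acyl group from oxygen to nitrogen.

Now read the reactant atom by atom. C5 is the carbon of an acetyl group: it carries a methyl group and a doubly bonded oxygen, and its remaining bond goes to O3. O3 is joined to C9, a carbon that bears one hydrogen, and C9 is double-bonded to C8. C8 carries an isopropoxy group through that group's oxygen, and its remaining bond goes to C4. C4 bears one hydrogen and is double-bonded to N7, and N7 bears a methyl group. O3, C9, C8, C4 and N7 therefore make an open chain of five atoms, with an oxygen at one end and a nitrogen at the other, and the acetyl group is attached at the oxygen end.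

Now read the product the same way. The acetyl group is attached at the nitrogen end of the chain, and N7 carries it beside its methyl group while staying joined to C4. The double bonds of the chain have moved as well. C9-O3 rises to a double bond. C9 is now the carbon of an aldehyde group and keeps its one hydrogen. C8-C9 drops to a single bond. C4-C8 rises to a double bond, and N7-C4 drops to a single bond. The isopropoxy group stays on C8, and the hydrogen stays on C4.

The reacting atoms therefore bear the following groups as drawn: N7 has its methyl group at both ends of the step, C5 has its methyl group and its doubly bonded oxygen at both ends, and C8, in the middle of the chain, has the isopropoxy group. What do N7-C5 and O3-C5 look like at the saddle point?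

At B3LYP-D3(BJ)/def2-SVP in the gas phase: electronic energies, counted from the minimum at the reactant end of the path; a bond's progress is the share made of its change in Wiberg bond order between the path's two ends. This step's barrier is 10.0 kcal/mol and its reaction energy -7.3 kcal/mol. The saddle point has N7-C5 at 1.83 Å (bond order 0.47) and O3-C5 at 1.55 Å (bond order 0.68). The 35 steps of its class, computed alike, have a median of 37% for how far the two forming and breaking bonds have come at the saddle point, and eight of ten lie between 31% and 41%; here it is 37% on the mean: this step lies inside that span. Halved at the median of their reaction energies, -6.4 kcal/mol, these steps show a median of 35% at the saddle points of the more downhill half and of 37% in the other half: in this class the bonds have come less far at the saddle points of the more downhill steps; this step is of the more downhill half. Beside two other classes computed alike, from the most downhill on, each with its median reaction energy and the median of how far the bonds have come at its saddle points: a retro-Diels-Alder loss of dinitrogen from the bicyclic adduct of an azine and an alkene, 376 steps: -35.3 kcal/mol, 39%; a transfer of two hydrogens from an amine borane to an imine, 82 steps: -20.6 kcal/mol, 38%; this step's class, 35 steps: -6.4 kcal/mol, 37%. Eight of ten or more of the steps of this step's class keep within 6 points of its median; allow for as much on a next step of the class; less far the more downhill that next step is.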